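The forecaster thought at once of a ring contraction on seeing `C=[c:3]1o[cH:7][cH:4][c:2]1=C` next to `C=[C:3]1O[CH:7]1[CH:4]=[C:2]=C`. The drawn structures show what has to happen. In the starting material C3 sits in a five-membered ring between the oxygen and C2, and both C3 and C2 carry a methylene group outside the ring. C3-C2 breaks and C3-C7 forms. C3, C7 and the oxygen then make a three-membered ring, with C3 keeping its outside double bond. C2, cut free of C3, ends up as the middle carbon of an allene hanging from C7 through C4. The four reacting atoms C3, C2, C4 and C7 make up a four-membered ring at the transition state.

The forecaster reasoned that the product should lie well above the starting material in energy. It reasoned that the conjugated diene would be given up, that a three-membered ring with a methylene group on it would have to be built, and that a cumulated allene would be created on top. The forecaster concluded that a step with such a climb should have a transition state that looks like the product. It expected both changing bonds to be long there, and it expected the forming bond to be the shorter of the two. For the height, the forecaster argued that a sigma bond between two trigonal carbons would have to be broken with little to pay for it at the saddle point. It guessed a barrier of the size it associated with forbidden-looking shifts in hydrocarbons.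

Now to what the calculation gives, geometry to begin with. The saddle point carries a single imaginary frequency of 784i cm-1, and C3-C7 at the transition state, 1.63 Å, is shorter than C3-C2, 1.96 Å. For reference, the calculation gives C3-C2 measuring 1.49 Å at the reactant end of the path and C3-C7 measuring 1.44 Å at the product end of the path. A word on how bond change is counted: bond orders are Wiberg bond orders in the IAO basis and charges are IAO charges, at B3LYP-D3(BJ)/def2-SVP. By that count, C3-C7 stands at 66% of its change in bond order at the transition state, and C3-C2 stands at 57% of its change in bond order. The calculation also finds that along the path the bonds change in one stage.

Energies need a convention: barriers are counted from the minimum at the reactant end of the path; unless something else is named they are given in electronic energy, in the gas phase, at M06-2X/def2-TZVP//B3LYP-D3(BJ)/def2-SVP. The calculation gives a reaction energy of 47.9 kcal/mol in electronic energy between the minima at the two ends of the path at M06-2X/def2-TZVP//B3LYP-D3(BJ)/def2-SVP in the gas phase. As for the climb to the saddle point, on this one geometry the barrier in electronic energy above the minimum at the reactant end of the path in the gas phase comes to 101.9 kcal/mol at B3LYP-D3(BJ)/def2-SVP, 100.9 kcal/mol at ωB97M-V/def2-TZVP and 99.5 kcal/mol at M06-2X/def2-TZVP.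

That leaves the guesses, one at a time. On the character of the saddle point, the blind forecast that the transition state would be late holds: the transition state is late. On the new bond, the blind forecast of 1.90 Å for C3-C7 at the transition state came out 0.27 Å too long. On the bond being given up, the forecast of 2.10 Å for C3-C2 came out 0.14 Å too long, which counts as a hit. On the height, the blind forecast of 52.0 kcal/mol for the barrier in electronic energy above the minimum at the reactant end of the path at M06-2X/def2-TZVP//B3LYP-D3(BJ)/def2-SVP in the gas phase came out 47.5 kcal/mol too low.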